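The question is which bonds change in the step `O=c1[nH]c(-c2[nH]c3ccccc3c2[CH:2]=[O:11])nc2ccccc12.O=[C:9]([C@@H]1CCC[N:4]1[C:3]1=[CH:8]CCCC1)[OH:1]>>O=c1[nH]c(-c2[nH]c3ccccc3c2[C@H:2]([OH:11])[C@@H:8]2CCCC/[C:3]2=[N+:4]2/CCC[C@H]2[C:9](=O)[O-:1])nc2ccccc12`, what its transition state looks like and how high its barrier is.

In the substrate, C2 is an aldehyde carbon double-bonded to O11, and it sits on an indole ring that carries a quinazolinone on the neighbouring ring carbon. In the cyclohexanone proline enamine, C8 is double-bonded to C3, and C3 carries N4, the nitrogen of the proline ring. The ring carbon next to N4 bears the carboxylic acid group, in which C9 is the acid carbon and H1 sits on O1. Two bonds form and one breaks: C2-C8 forms, O11-H1 forms and H1-O1 breaks. Between the two sides, C3-C8 drops to a single bond, N4-C3 rises to a double bond and O11-C2 drops to a single bond. The product carries a positive charge on N4 and a negative charge on O1.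

Read left to right, the step is an addition of a proline enamine to an aldehyde.

The forecaster judged the aldehyde a poor electrophile because the indole nitrogen pushes electron density into the carbonyl. It reasoned that addition must partly give up that donation and so raise the barrier. The forecaster also thought the quinazolinone would raise the barrier slightly. The forecaster reasoned that the acid proton must neutralise the developing alkoxide at the transition state. The forecaster argued that O1 remains a weak base beside a nascent alkoxide. The proton should therefore be shared between O1 and O11 and should sit somewhat closer to O1. H1-O1 should be stretched beyond a normal acid bond.

On the acid, the calculation finds H1-O1 measuring 0.98 Å at the reactant end of the path. The optimised saddle point has lengths of 1.97 Å for C2-C8 and 1.43 Å for O11-H1 and 1.06 Å for H1-O1 at the transition state. For the two bonds that form, the optimised structures give C2-C8 measuring 1.58 Å at the product end of the path and O11-H1 measuring 0.99 Å at the product end of the path.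

On the oxygen that receives the proton, the blind forecast of 1.30 Å for O11-H1 at the transition state is 0.13 Å shorter than the calculated value. The forecast of 1.14 Å for H1-O1 is 0.08 Å longer than the calculated value.

How far have the bonds changed at the saddle point? The Wiberg bond orders come from GFN2-xTB. The carbon framework shows a C2-C8 bond order of 0.43 at the transition state, a C3-C8 bond order of 1.31 and an N4-C3 bond order of 1.38. Around the proton lie an O11-H1 bond order of 0.21 and an H1-O1 bond order of 0.63. The carbonyl and carboxyl groups show an O11-C2 bond order of 1.40 and an O1-C9 bond order of 1.25.

How high is the step? Read electronic energy, gas phase, counted from the complex of the two partners, unless said otherwise. OrbMol v2, a neural network potential, gave the geometries and energies. The calculation gives a barrier of 11.5 kcal/mol. The blind forecast of 15.0 kcal/mol for the barrier lies 3.5 kcal/mol over the calculated value. For the step as a whole, the computed result is a reaction energy that comes to -2.3 kcal/mol between the minima at the two ends of the path. Only one starting conformer was followed. The potential's training target was ωB97M-V/def2-TZVPD, which it reproduces approximately. A fit to DFT on like steps lowered the energy of the saddle point by three tenths of a kcal/mol.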